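The forecaster could see the structures and the bonds that change. It could see no number from the calculation. I begin with the same drawing: `c1c(Cl)cc(C(=O)c2c(csc2/[NH+:6]=[C:7](/c2ccc(cc2)F)C)CC(C)(C)C)cc1.[nH:4]1cc[cH:3][c:8]1C.c1(OP(=O)(Oc2ccccc2)[O-])ccccc1>>c1(cccc(c1)C(=O)c1c(CC(C)(C)C)csc1[NH:6][C@:7]([C@H:3]1C=C[NH+:4]=[C:8]1C)(C)c1ccc(F)cc1)Cl.c1cccc(OP(Oc2ccccc2)(=O)[O-])c1`. What happens here is an addition of an indole or pyrrole to an iminium ion, with a phosphate beside both.

I read the atoms one at a time. C7 carries a methyl group and a fluorophenyl ring, and it is double-bonded to N6. N6 bears a hydrogen and the thiophene ring, and the formal positive charge is drawn there. In the pyrrole, C8 bears the methyl group, and its ring neighbours are C3 and N4. One new bond is drawn: C7-C3 forms. C7-N6 turns into a single bond. C3-C8 turns into a single bond. C8-N4 becomes a double bond, and the formal positive charge now stands on N4. The diphenyl phosphate is drawn the same on both sides.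

Now I follow the forecaster's reasoning. The forecaster reasoned that the methyl and aryl groups should make C7 a hindered centre. It thought the fluoroaryl ring would stabilise the electrophile by giving charge to C7. It argued that attack through C3 should be less favoured than attack through an alpha carbon. It expected the methyl on C8 to help with the charge that develops there. It expected a cost from the pyrrole ring losing its aromatic character. It reasoned that attraction within the tight ion pair would make the iminium a weaker electrophile. Against that, the forecaster judged that the thienyl group and its ketone should make the iminium more reactive, and it thought the pyrrole would be a very good nucleophile. It guessed one figure for the barrier from that balance. It guessed the length of the forming C7-C3 bond from the hindered centre at C7.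

I turn to the calculation. Behind both geometries and energies stands OrbMol v2 (a neural network potential). Gas-phase electronic energy is meant, counted from the reactant-side minimum, unless noted; at the start of the path the molecules lie together as one complex.

The barrier comes first, and I commit to it: the calculation gives a barrier that comes to 16.3 kcal/mol. The blind forecast of 15.0 kcal/mol for the barrier lay 1.3 kcal/mol too low. Next comes a reaction energy of 11.1 kcal/mol from start to end of the path, where the products remain together as an ion pair. A single initial conformer stands behind the barrier.

Now the bonds. The Wiberg bond orders were taken from GFN2-xTB. The saddle point has C7-C3 with a bond order of 0.51 in the transition state, beside C7-N6 with a bond order of 1.22. In the pyrrole ring I find C3-C8 with a bond order of 1.18, beside C8-N4 with a bond order of 1.46.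

One question remains, the distance. The optimised product has C7-C3 measuring 1.59 Å at the product end of the path. The saddle point has C7-C3 at 1.91 Å at the saddle. The forecast of 2.10 Å for C7-C3 was 0.19 Å too long. The potential imitates ωB97M-V/def2-TZVPD. One shift fitted to DFT on like steps raised the energy of the saddle point by four tenths of a kcal/mol.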